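How far along its path does the saddle point of this ring and alkene step lie, and does it stand with the rest of its class?

Begin with the groups at the reacting atoms, which you can read straight off the drawing: `O=c1o[cH:1][cH:7][cH:4][cH:2]1.CC(C)/[CH:8]=[CH:5]/C>>CC(C)[C@H:8]1[C@H:1]2OC(=O)[C@H:2]([CH:4]=[CH:7]2)[C@@H:5]1C`. As drawn, from left to right, this step is a Diels-Alder reaction of a 2-pyrone with an alkene.

Take the ring partner, `O=c1o[cH:1][cH:7][cH:4][cH:2]1`, atom by atom. Its ring has six atoms, five carbons and one oxygen. The ring oxygen is bonded to C1, and C1 bears one hydrogen and no other group. C2 also bears one hydrogen, and its neighbour in the ring is the carbonyl carbon of the ring ester. One reacting end of the ring therefore stands next to the ring oxygen, and the other stands next to the carbonyl carbon. Between these ends lie C7, joined to C1, and C4, joined to C2, each with one hydrogen. Drawn with localised bonds, the ring has its carbon-carbon double bonds at C7-C1 and C2-C4.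

The alkene, `CC(C)/[CH:8]=[CH:5]/C`, has one double bond, C5-C8, drawn trans. C8 bears an isopropyl group and one hydrogen, and C5 bears a methyl group and one hydrogen.

Now the bonds. Two new bonds form, and each joins the two molecules. C2-C5 forms between the carbon beside the carbonyl carbon and the carbon with the methyl group. C1-C8 forms between the carbon beside the ring oxygen and the carbon with the isopropyl group. No bond breaks. C2-C4 drops to a single bond, C7-C1 drops to a single bond, and C5-C8 drops to a single bond. C4-C7 rises to a double bond, and it is the one carbon-carbon double bond in the product, `CC(C)[C@H:8]1[C@H:1]2OC(=O)[C@H:2]([CH:4]=[CH:7]2)[C@@H:5]1C`. In that product a carbocycle of six atoms runs through C1, C7, C4, C2, C5 and C8, and the ester link bridges it from C1 to C2. The isopropyl group stays on C8, and the methyl group stays on C5.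

At B3LYP-D3(BJ)/def2-SVP in the gas phase: electronic energies, counted from the complex of the two partners; a bond's progress is the share made of its change in Wiberg bond order between the path's two ends. This step's barrier is 25.2 kcal/mol and its reaction energy -18.1 kcal/mol. The saddle point has C2-C5 at 2.28 Å (bond order 0.35) and C1-C8 at 2.16 Å (bond order 0.41). There the two forming bonds have come 40% of their way on the mean; in its class, 181 steps computed alike, the median is 40% and eight of ten lie between 37% and 43%: this step lies inside that span. Cut in two at their median reaction energy, -14.4 kcal/mol, these steps stand so: the more downhill half has its saddle points at a median of 40%, the other half at 41%: within a point of each other: in this class the two halves do not part; this step is of the more downhill half. Three classes, computed alike and ordered by their median reaction energies, each with that median and, behind it, the median of how far the bonds have come at its saddle points: a gas-phase shift of a hydrogen from oxygen to silicon within the Lewis adduct of a silylene with a single water or alcohol molecule, the second half of the insertion into the O-H bond, 101 steps: -55.2 kcal/mol, 60%; this step's class, 181 steps: -14.4 kcal/mol, 40%; a [2+2] cycloreversion of a cyclobutanone to a ketene and an alkene, 35 steps: +22.7 kcal/mol, 52%. Eight of ten or more of the steps of this step's class keep within 3 points of its median; allow for as much on a next step of the class. This step's reaction energy is better taken from ωB97M-V/def2-TZVP, which on the same geometries gives -25.4 kcal/mol. At ωB97M-V/def2-TZVP the median reaction energy for this step's class would be about -21 kcal/mol in place of -14.4 kcal/mol.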